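What barrier does the step `C[C:6](=O)[CH:2](C)C.N/[CH:7]=[CH:4]\O>>C[C:6](=O)[CH:4](O)[CH:7](N)[CH:2](C)C` have in two kinds of calculation on one set of geometries, where does this step stand among its like, and what is to be allowed for on a next step of the same class? Two carbon-carbon bonds have to be made, as C2-C7 forms and C6-C4 forms, one has to be broken, as C2-C6 breaks, and C4-C7 drops to a single bond. A class means here the same pattern of bonds that form, break or change their order, between the same elements; its members are steps of two public data sets, computed anew. The ketone `C[C:6](=O)[CH:2](C)C` is methyl isopropyl ketone. Its carbonyl carbon C6 bears the carbonyl oxygen, a methyl group and C2. C2 is the branching carbon of the isopropyl group and bears one hydrogen and two methyl groups. The alkene `N/[CH:7]=[CH:4]\O` has one substituent on each of its two carbons: C7 bears an amino group and one hydrogen, C4 a hydroxyl group and one hydrogen, and the double bond as drawn has the amino and hydroxyl groups on the same side. Both reactants are open chains. The two alkene carbons enter between the carbonyl carbon and the isopropyl carbon: C4 attaches to C6, and C7 attaches to C2. No hydrogen changes its atom, and neither the carbon-oxygen double bond at C6, the hydroxyl group on C4 nor the amino group on C7 is among the bonds that change. At the saddle point, the reacting atoms C2, C6, C4 and C7 form a ring of four atoms. The product `C[C:6](=O)[CH:4](O)[CH:7](N)[CH:2](C)C` is one open chain of six carbons with a methyl branch at C2, holding all atoms of both reactants: its acetyl group now stands on C4, the isopropyl group on C7, and C4 and C7 are stereocentres, drawn with no configuration. On geometries from B3LYP-D3(BJ)/def2-SVP throughout: electronic energies in the gas phase, with barriers from the separated molecules. From B3LYP/def2-SVP to B3LYP-D3(BJ)/def2-SVP this step's barrier goes from 51.2 kcal/mol to 42.1 kcal/mol: by -9.1 kcal/mol. Eight of ten of the 189 steps of its class computed alike show a move between -8.6 kcal/mol and -5.6 kcal/mol, with a median of -7.1 kcal/mol: this step lies under the lower end of that span. For a next step of this class computed alike: add the class's median to the barrier at B3LYP/def2-SVP and allow for 1.5 kcal/mol: in eight of ten or more of these steps the sum lay that near the barrier at B3LYP-D3(BJ)/def2-SVP. On this step itself 51.2 kcal/mol with the median added gives 44.1 kcal/mol, 2.0 kcal/mol from the 42.1 kcal/mol at B3LYP-D3(BJ)/def2-SVP: outside that allowance; taken as it is, the barrier at B3LYP/def2-SVP misses that at B3LYP-D3(BJ)/def2-SVP by 9.1 kcal/mol; this step is one of the 189 steps counted.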